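In `C[C@@H]1[C@@H](C=O)[C@@:9]2(C)[N:5]=[CH:1][C@@H:6]1[N:3]=[N:7]2>>C[C@@H]1[C@@H](C=O)[C:9](C)=[N:5][CH:1]=[CH:6]1.[N:3]#[N:7]`, the bonds C9-N7 and N3-C6 have to break. No pair of atoms that stands apart in the reactant ends up bonded. What has to be made is bond order: C9-N5 rises to a double bond, C6-C1 rises to a double bond and N7-N3 rises to a triple bond, while C1-N5 drops to a single bond. The reactant is a bicycle with C9 and C6 as bridgeheads and three bridges of two atoms each: N5 and C1, N3 and N7, and a pair of carbons. Of that pair, the carbon bearing the aldehyde group is bonded to C9 and the carbon bearing a methyl group is bonded to C6. With N3 and N7 gone, a six-membered ring remains, made of C9, N5, C1, C6 and those two carbons. The step drawn here, read from left to right, is a retro-Diels-Alder loss of dinitrogen from the bicyclic adduct of an azine and an alkene.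

The saddle point and the minima on both sides were optimised at B3LYP-D3(BJ)/def2-SVP, and every other level in this discussion is a single point on those geometries. The comparison covers this one saddle point and nothing beyond it. Three questions are open. How high does the saddle point stand above the bicycle? What does the reaction energy come to? And how far do the two numbers differ from level to level?

For the energies that come next, unless something else is named, an energy here is an electronic energy at B3LYP-D3(BJ)/def2-SVP in the gas phase, and a barrier is counted from the reactant at its lowest located minimum. Starting from the geometry's own level, the calculation arrives at a barrier of 7.3 kcal/mol in electronic energy above the reactant at its lowest located minimum at B3LYP-D3(BJ)/def2-SVP in the gas phase. For the two sides of the step, the same level has a reaction energy in electronic energy between the separate, relaxed molecules of the two sides at B3LYP-D3(BJ)/def2-SVP in the gas phase that comes to -31.3 kcal/mol.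

The first two single points share one basis set and differ in functional. What does each make of this saddle point? The first brings a barrier of 9.6 kcal/mol in electronic energy above the reactant at its lowest located minimum at M06-2X/def2-TZVP//B3LYP-D3(BJ)/def2-SVP in the gas phase. Its companion for the two sides of the step is a reaction energy in electronic energy between the separate, relaxed molecules of the two sides at M06-2X/def2-TZVP//B3LYP-D3(BJ)/def2-SVP in the gas phase that comes to -36.6 kcal/mol. Going from B3LYP-D3(BJ)/def2-SVP to M06-2X/def2-TZVP//B3LYP-D3(BJ)/def2-SVP, in electronic energy in the gas phase, raises the barrier, counted from the reactant at its lowest located minimum, by 2.3 kcal/mol. The second single point yields a barrier of 11.0 kcal/mol in electronic energy above the reactant at its lowest located minimum at ωB97M-V/def2-TZVP//B3LYP-D3(BJ)/def2-SVP in the gas phase. Beside it stands a reaction energy in electronic energy between the separate, relaxed molecules of the two sides at ωB97M-V/def2-TZVP//B3LYP-D3(BJ)/def2-SVP in the gas phase that comes to -34.4 kcal/mol. Going from B3LYP-D3(BJ)/def2-SVP to ωB97M-V/def2-TZVP//B3LYP-D3(BJ)/def2-SVP, in electronic energy in the gas phase, raises the barrier, counted from the reactant at its lowest located minimum, by 3.7 kcal/mol.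

The last two single points share one functional and differ in basis set. What does each of them give? The third single point delivers a barrier of 11.1 kcal/mol in electronic energy above the reactant at its lowest located minimum at ωB97X-D/6-311+G(d,p)//B3LYP-D3(BJ)/def2-SVP in the gas phase. For the two sides of the step it has a reaction energy in electronic energy between the separate, relaxed molecules of the two sides at ωB97X-D/6-311+G(d,p)//B3LYP-D3(BJ)/def2-SVP in the gas phase that comes to -33.3 kcal/mol. Going from B3LYP-D3(BJ)/def2-SVP to ωB97X-D/6-311+G(d,p)//B3LYP-D3(BJ)/def2-SVP, in electronic energy in the gas phase, raises the barrier, counted from the reactant at its lowest located minimum, by 3.9 kcal/mol. The fourth single point returns a barrier of 12.2 kcal/mol in electronic energy above the reactant at its lowest located minimum at ωB97X-D/def2-SVP//B3LYP-D3(BJ)/def2-SVP in the gas phase. With it comes a reaction energy in electronic energy between the separate, relaxed molecules of the two sides at ωB97X-D/def2-SVP//B3LYP-D3(BJ)/def2-SVP in the gas phase that comes to -29.5 kcal/mol. Going from B3LYP-D3(BJ)/def2-SVP to ωB97X-D/def2-SVP//B3LYP-D3(BJ)/def2-SVP, in electronic energy in the gas phase, raises the barrier, counted from the reactant at its lowest located minimum, by 4.9 kcal/mol.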